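`C=C[C:7]#[N+:2][O-:4].O=C1C=C(F)C(=O)[CH:8]=[CH:6]1`

Five atoms make up the ring in which everything happens: O4, N2 and C7 from the nitrile oxide `C=C[C:7]#[N+:2][O-:4]`, and C6 and C8 from the fluorinated quinone `O=C1[CH:6]=[CH:8]C(=O)C(F)=C1`. C7 carries a vinyl group and is drawn with a triple bond to N2, which bears the formal positive charge next to the negative O4. C6 and C8 are the two ends of the ring double bond of the quinone that carries hydrogens only; the fluorine sits on the other double bond, across the ring. In the product `C=C[C:7]1=[N:2][O:4][C@H:6]2C(=O)C=C(F)C(=O)[C@@H:8]12` C7-C8 forms and O4-C6 forms, while C7-N2 goes from a triple bond to a double bond and C8-C6 drops to a single bond. The vinyl group, both carbonyl groups and the fluorinated double bond are drawn unchanged.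

A chemist who wants to use such a result asks one thing: how high is the barrier? Behind that stand further questions. From where is the climb counted? What do other methods give on the same structures? What does a solvent model do to it?

To fix the terms, what follows is electronic energy at ωB97M-V/def2-TZVP on geometries from B3LYP-D3(BJ)/def2-SVP in the gas phase wherever nothing else is named, with each barrier counted from the separated molecules. For this saddle point the calculation finds a barrier of 9.0 kcal/mol in electronic energy above the separated molecules at ωB97M-V/def2-TZVP//B3LYP-D3(BJ)/def2-SVP in the gas phase.

Now the starting point of the count. The two partners can form a complex on their way to the saddle point, and that complex is a zero of its own. Taken from there, the same saddle point has a barrier of 16.0 kcal/mol in electronic energy above the complex of the two partners at ωB97M-V/def2-TZVP//B3LYP-D3(BJ)/def2-SVP in the gas phase. At the method that produced the geometries, counted from the complex of the two partners the barrier in electronic energy at B3LYP-D3(BJ)/def2-SVP in the gas phase is 9.7 kcal/mol higher than counted from the separated molecules. One caution: in a basis of this size each partner borrows the other's basis functions once the two are close, which lowers the complex and the transition state by a few kcal/mol against the separated molecules (basis-set superposition).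

Next the method itself. Here, keeping the structures of the saddle point and of the minima on both sides as B3LYP-D3(BJ)/def2-SVP gave them, the barrier in electronic energy above the separated molecules in the gas phase is 4.3 kcal/mol at B3LYP-D3(BJ)/def2-SVP, 9.7 kcal/mol at ωB97X-D/6-311+G(d,p), 7.9 kcal/mol at ωB97X-D/def2-SVP and 9.0 kcal/mol at ωB97M-V/def2-TZVP. Read as shifts, set against B3LYP-D3(BJ)/def2-SVP, ωB97X-D/def2-SVP//B3LYP-D3(BJ)/def2-SVP raises the barrier, counted from the separated molecules, by 3.6 kcal/mol, both in electronic energy in the gas phase. With the other basis set, set against B3LYP-D3(BJ)/def2-SVP, ωB97X-D/6-311+G(d,p)//B3LYP-D3(BJ)/def2-SVP raises the barrier, counted from the separated molecules, by 5.4 kcal/mol, both in electronic energy in the gas phase.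

The solvent models come at the end. For toluene, going from the gas phase to a conductor-like polarizable continuum model of toluene at B3LYP-D3(BJ)/def2-SVP, in electronic energy, moves the barrier, counted from the separated molecules, by 0.9 kcal/mol, which counts as about the same, whereas going from the gas phase to the SMD (solvation model based on density) continuum model of toluene at B3LYP-D3(BJ)/def2-SVP, in electronic energy, raises the barrier, counted from the separated molecules, by 2.2 kcal/mol. For acetonitrile, going from the gas phase to a conductor-like polarizable continuum model of acetonitrile at B3LYP-D3(BJ)/def2-SVP, in electronic energy, raises the barrier, counted from the separated molecules, by 1.7 kcal/mol, and going from the gas phase to the SMD (solvation model based on density) continuum model of acetonitrile at B3LYP-D3(BJ)/def2-SVP, in electronic energy, raises the barrier, counted from the separated molecules, by 2.1 kcal/mol.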